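The bonds to be made in `Cl/[CH:1]=[CH:4]\[CH:2]=[CH2:3].O=[N+]([O-])[C:9]#[C:6]C(F)(F)F>>O=[N+]([O-])[C:9]1=[C:6](C(F)(F)F)[CH2:3][CH:2]=[CH:4][C@H:1]1Cl` are C3-C6 and C1-C9, and as drawn no bond is lost outright. C3 is the methylene end of the four-carbon chain of `[CH2:3]=[CH:2]/[CH:4]=[CH:1]\Cl`; C1 is the other end of that chain and carries the chlorine. In `O=[N+]([O-])[C:9]#[C:6]C(F)(F)F`, C9 carries the nitro group and C6 the trifluoromethyl group. Joining both chain ends to the two alkyne carbons closes a six-membered ring in `O=[N+]([O-])[C:9]1=[C:6](C(F)(F)F)[CH2:3][CH:2]=[CH:4][C@H:1]1Cl`. Within that ring, C3-C2 drops to a single bond, C4-C1 drops to a single bond and C2-C4 rises to a double bond, while C6-C9 goes from a triple to a double bond. The step drawn here, read from left to right, is a Diels-Alder reaction with an alkyne as the dienophile.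

The calculation locates a saddle point for this step, and there the reacting atoms form a ring of six atoms. This saddle point and the minima on both sides were optimised at B3LYP-D3(BJ)/def2-SVP in gas phase; every other level is a single point on those geometries. How high is the barrier at the level of the geometry? What does each of the other two levels do to that number? Energies now enter the account. Unless something else is named, an energy here is an electronic energy at B3LYP-D3(BJ)/def2-SVP in the gas phase and a barrier is counted from the separated molecules.

One of the other levels changes the basis set alone. Going from B3LYP-D3(BJ)/def2-SVP to B3LYP-D3(BJ)/6-31G(d)//B3LYP-D3(BJ)/def2-SVP, in electronic energy in the gas phase, moves the barrier, counted from the separated molecules, by 0.0 kcal/mol: the two values count as about the same. The remaining level differs in both method and basis set. Going from B3LYP-D3(BJ)/def2-SVP to ωB97X-D/6-311+G(d,p)//B3LYP-D3(BJ)/def2-SVP, in electronic energy in the gas phase, raises the barrier, counted from the separated molecules, by 6.2 kcal/mol. With these shifts stated, what are the barriers themselves? With the saddle point and the minima on both sides kept as optimised at B3LYP-D3(BJ)/def2-SVP, the barrier in electronic energy above the separated molecules in the gas phase comes to 8.8 kcal/mol at B3LYP-D3(BJ)/def2-SVP, 8.8 kcal/mol at B3LYP-D3(BJ)/6-31G(d) and 15.0 kcal/mol at ωB97X-D/6-311+G(d,p).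

The reaction energies take the same order of levels. Between the two sides of the step, the calculation finds a reaction energy that comes to -84.1 kcal/mol in electronic energy between the separate, relaxed molecules of the two sides at B3LYP-D3(BJ)/def2-SVP in the gas phase. Next comes a reaction energy that comes to -83.9 kcal/mol in electronic energy between the separate, relaxed molecules of the two sides at B3LYP-D3(BJ)/6-31G(d)//B3LYP-D3(BJ)/def2-SVP in the gas phase. The series ends with a reaction energy that comes to -84.6 kcal/mol in electronic energy between the separate, relaxed molecules of the two sides at ωB97X-D/6-311+G(d,p)//B3LYP-D3(BJ)/def2-SVP in the gas phase.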